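What sits on and next to the reacting atoms as drawn? The reaction is `C=C[C:4]#[N+:5][O-:6].COC[C:3]#[N:2]>>C=C[c:4]1[n:5][o:6][c:3](COC)[n:2]1`. In the nitrile oxide `C=C[C:4]#[N+:5][O-:6]`, C4 carries a vinyl group and is joined by a triple bond to N5, which bears the positive formal charge. O6 is bonded to N5, has no other neighbour and bears the negative formal charge. In the nitrile `COC[C:3]#[N:2]`, C3 carries a methoxymethyl group and is joined by a triple bond to N2, which has no other neighbour. The double bond of the vinyl group stands directly on C4, and the ether oxygen stands one methylene group away from C3.

The step drawn here, read from left to right, is a 1,3-dipolar cycloaddition of a nitrile oxide to a nitrile.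

Which atom of one molecule meets which atom of the other? The chain C4, N5, O6 offers its two ends, C4 and O6, and the nitrile offers N2 and C3. Carbon C4 meets nitrogen N2, and oxygen O6 meets carbon C3: C4-N2 forms and O6-C3 forms. At the saddle point the reacting atoms form a ring of five atoms.

What do the existing bonds between the reacting atoms become? As drawn, no bond breaks. C4-N5 and N2-C3 are triple bonds in the reactants, and with localised bonds written into the product each is a double bond. N5-O6 is drawn as a single bond on both sides.

What is new in the product, `C=C[c:4]1[n:5][o:6][c:3](COC)[n:2]1`? A ring closes through C4, N5, O6, C3 and N2. C4 bears the vinyl group, C3 bears the methoxymethyl group, and the formal charges are gone.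

Geometries from B3LYP-D3(BJ)/def2-SVP; on them electronic energies in the gas phase, barriers from the separated molecules. This step's barrier is 7.3 kcal/mol at B3LYP-D3(BJ)/def2-SVP and 9.9 kcal/mol at B3LYP-D3(BJ)/def2-TZVP: it moves by +2.6 kcal/mol. Eight of ten of the 56 steps of its class computed alike show a move between +1.9 kcal/mol and +3.4 kcal/mol, with a median of +2.6 kcal/mol: this step lies inside that span. The barrier at B3LYP-D3(BJ)/def2-SVP with the class's median added came within 0.8 kcal/mol of the barrier at B3LYP-D3(BJ)/def2-TZVP in eight of ten or more of these steps: allow for as much on a next step of the class. For this step too the sum came within the allowance: 9.9 kcal/mol, 0.0 kcal/mol from its barrier at B3LYP-D3(BJ)/def2-TZVP; taken as it is, the barrier at B3LYP-D3(BJ)/def2-SVP misses that at B3LYP-D3(BJ)/def2-TZVP by 2.6 kcal/mol; this step is one of the 56 steps counted.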